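`C[C:8]1=[C:7](Oc2ccccc2)[C@H:9]2CC[C@@H:6]1[C:4]2=[O:3]>>C[C:8]1=[CH:6]CC[CH:9]=[C:7]1Oc1ccccc1.[C-:4]#[O+:3]`

`C[C:8]1=[C:7](c2cccc(F)c2)[C@@H:9]2CC[C@H:6]1[C:4]2=[O:3]>>C[C:8]1=[CH:6]CC[CH:9]=[C:7]1c1cccc(F)c1.[C-:4]#[O+:3]`

The two reactions drawn here belong to one class: read from left to right, each is a cheletropic loss of carbon monoxide from a cyclic ketone to a diene.

The phenoxy member and the 3-fluorophenyl member share one skeleton and one set of reacting atoms. Each reactant is a bridged bicyclic ketone: a six-membered carbon ring holds one carbon-carbon double bond and two neighbouring methylene groups, and a carbonyl carbon spans the ring as a one-atom bridge. C4 is that carbonyl carbon, bonded to O3 and to the bridgehead atoms C6 and C9. C7 and C8 are the two alkene carbons; C7 is bonded to C9, and C8 is bonded to C6 and carries a methyl group.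

In both members, C9-C4 and C6-C4 break, and no two atoms become newly bonded. Within the ring, C9-C7 rises to a double bond, C8-C6 rises to a double bond, and C7-C8 drops to a single bond. C4-O3 is drawn double in the ketone and triple in the departing carbon monoxide.

The group that differs stands on C7, an atom of two bonds that change order and the neighbour of C9, whose bond to C4 breaks. In the phenoxy member an oxygen atom links C7 to a phenyl ring; in the 3-fluorophenyl member a ring carbon is bonded directly to C7, with fluorine meta to that bond. The products of each member are carbon monoxide and a cyclohexadiene that keeps the methyl group on C8 and the varied group on C7.

A gap is called only where it is larger than 1.0 kcal/mol; the numbers compared are barriers at B3LYP-D3(BJ)/def2-SVP in the gas phase; a barrier means, for both members, the height above the reactant at its lowest located minimum; one set of geometries, from B3LYP-D3(BJ)/def2-SVP, serves both kinds of energy, and the harmonic frequencies come from there too; for the free energies every molecule counts as an ideal gas at 1 atm and 298.15 K.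

The barriers in electronic energy are 33.8 kcal/mol for the phenoxy member and 36.5 kcal/mol for the 3-fluorophenyl member: the two lie 2.7 kcal/mol apart, and the phenoxy member has the lower barrier.

The phenoxy member's barrier stands at 30.5 kcal/mol and the 3-fluorophenyl member's at 33.0 kcal/mol in free energy: the phenoxy member has the lower one, by 2.5 kcal/mol.

With the change of the kind of energy the phenoxy member's barrier moves by -3.3 kcal/mol and the 3-fluorophenyl member's by -3.5 kcal/mol; the 3-fluorophenyl member's barrier less the phenoxy member's makes a gap of +2.7 kcal/mol before the change and of +2.5 kcal/mol after, a move of 0.2 kcal/mol.

With 320 pairs of 264 reactions of this class counted, the median size of a barrier's move is 3.0 kcal/mol, that of a gap's move 0.3 kcal/mol; 0.8 kcal/mol or less holds for eight of ten gaps; among the 131 pairs with a called gap in electronic energy the order is the same in free energy for 111, the other way round for none and too close to call for 20; this pair is among those counted.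

If a further pair of this class is in question, the gap in free energy is usually found within 0.8 kcal/mol of the gap in electronic energy; a barrier by itself moves by 3.0 kcal/mol in the median, at least twice as far as a gap (0.3 kcal/mol); these numbers are on the change of the kind of energy alone, not on how true the harmonic treatment is.

The gap of this pair moves by 0.2 kcal/mol, which lies within the 0.8 kcal/mol of eight in ten; the order of the two holds, with the phenoxy member the lower in electronic energy as in free energy.

How often such an estimate holds was counted on some computed cases of the class; for further cases it may hold less often.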